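`O=[C:4]1[CH:3]=[CH:7][C@@H:6]1Oc1ccccc1>>O=[C:4]=[CH:3]/[CH:7]=[CH:6]/Oc1ccccc1`

`O=[C:4]1[CH:3]=[CH:7][C@H:6]1c1cccnc1>>O=[C:4]=[CH:3]/[CH:7]=[CH:6]/c1cccnc1`

Each of the two reactions drawn here, read from left to right, is an electrocyclic ring opening of a cyclobutenone to a vinylketene.

The single change between the two structures is the group on C6: a phenoxy group in the phenoxy member, a 3-pyridyl group in the 3-pyridyl member. The phenoxy group is bound to C6 through its oxygen atom, which also carries a phenyl ring. The 3-pyridyl group is bound to C6 directly through a carbon of a six-membered ring that holds one nitrogen atom, with one further ring carbon between that attachment point and the nitrogen. Each reactant is a cyclobutenone, a four-membered carbon ring with one ketone and one ring double bond. In both members C4 is the carbonyl carbon, C3 and C7 are the two doubly bonded ring carbons, and C6 is the saturated ring carbon, with one hydrogen beside the varied group. One bond breaks, C4-C6, and no bond forms, so the ring opens. C3-C7 drops to a single bond, C4-C3 rises to a double bond, and C7-C6 rises to a double bond. The varied group stands on C6, an atom that loses a bond. Each product is an open-chain vinylketene: the chain runs from the ketene oxygen on C4 through C3 and C7 to C6, which keeps its hydrogen and the varied group, and the C7-C6 double bond is drawn trans.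

No lower barrier is named where the two lie within 1.0 kcal/mol; each structure is optimised at B3LYP-D3(BJ)/def2-SVP, and the harmonic frequencies are computed on it at the same level; the numbers compared are barriers at B3LYP-D3(BJ)/def2-SVP in the gas phase; a barrier means, for both members, the height above the reactant at its lowest located minimum; the zero-point-corrected energy is the electronic energy plus the zero-point energy of the harmonic vibrations.

In electronic energy the barrier is 21.8 kcal/mol for the phenoxy member and 18.7 kcal/mol for the 3-pyridyl member, a gap of 3.1 kcal/mol with the 3-pyridyl member as the lower.

In the zero-point-corrected energy, the phenoxy member has a barrier of 20.0 kcal/mol and the 3-pyridyl member one of 17.1 kcal/mol; between the two lies a gap of 2.9 kcal/mol, the 3-pyridyl member being the lower.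

Between electronic energy and the zero-point-corrected energy the two barriers move by -1.8 kcal/mol (the phenoxy member) and -1.6 kcal/mol (the 3-pyridyl member); taken as the 3-pyridyl member's barrier less the phenoxy member's, the gap is -3.1 kcal/mol in electronic energy and -2.9 kcal/mol in the zero-point-corrected energy, a move of 0.2 kcal/mol.

Among 350 counted pairs that 307 reactions of the class form, the median size of a barrier's move is 1.7 kcal/mol, that of a gap's move 0.1 kcal/mol; 0.2 kcal/mol or less is the move of eight gaps in ten; of the 237 pairs with a called gap in electronic energy the order is the same in the zero-point-corrected energy for 230, the other way round for none and too close to call for 7; this pair is among those counted.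

As for a further pair of this class, what the gap is in electronic energy serves as the estimate in the zero-point-corrected energy, and eight of ten stay within 0.2 kcal/mol of that; the barriers themselves move at least twice as far: 1.7 kcal/mol in the median against 0.1 kcal/mol; what is counted is what the change of the kind of energy does to a pair's gap, not the error of the harmonic treatment.

Worked on this pair: a move of 0.2 kcal/mol, within the allowance of 0.2 kcal/mol; the order of the two holds, with the 3-pyridyl member the lower in electronic energy as in the zero-point-corrected energy.

How often such an estimate holds was counted on some computed cases of the class; for further cases it may hold less often.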